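`c1ccc(C[C@H:1]2[CH:3]=[CH:2][CH2:7]2)cc1>>c1ccc(C/[CH:1]=[CH:3]/[CH:2]=[CH2:7])cc1`

`FC(F)(F)O[C@@H:1]1[CH:3]=[CH:2][CH2:7]1>>FC(F)(F)O/[CH:1]=[CH:3]/[CH:2]=[CH2:7]`

Taken from left to right as drawn, the one reaction is an electrocyclic ring opening of a cyclobutene and so is the other.

One group is swapped between the two structures: the benzyl member carries a benzyl group on C1, and the trifluoromethoxy member carries a trifluoromethoxy group there. On the left-hand side of each reaction stands a cyclobutene, a four-membered ring running C1, C3, C2, C7 and back to C1, with its double bond between C3 and C2 and with C7 a methylene carbon. On the right-hand side stands an open-chain diene whose four former ring carbons form the row C1, C3, C2, C7, with C7 now a terminal methylene. For both members, C1-C7 breaks and the ring is gone. C1-C3 rises to a double bond. C2-C7 rises to a double bond as well. C3-C2 drops to a single bond. The changed group sits directly on C1, an atom whose bonds change, on both sides of each reaction. In the benzyl member the bond to C1 comes from the group's methylene carbon, and in the trifluoromethoxy member it comes from the group's oxygen. On the left-hand side C1 is the ring carbon bonded to C3 and C7. On the right-hand side it is the diene end opposite C7.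

A difference of 1.0 kcal/mol or less is too close to call; above that, the lower reaction energy is the more negative or less positive one; the four numbers rest on the structures optimised at B3LYP-D3(BJ)/def2-SVP; the reaction energies compared are electronic ones, for the gas phase; for both members the reaction energy is taken between the reactant and the product, each at its lowest located minimum, right-hand side less left-hand side.

At M06-2X/def2-TZVP, -11.2 kcal/mol is computed as the reaction energy of the benzyl member, -9.2 kcal/mol as that of the trifluoromethoxy member; the two differ by 2.0 kcal/mol, with the benzyl member the lower.

The benzyl member's reaction energy at ωB97M-V/def2-TZVP amounts to -9.8 kcal/mol, the trifluoromethoxy member's to -7.5 kcal/mol; the difference comes to 2.3 kcal/mol, and the lower value belongs to the benzyl member.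

Run the trifluoromethoxy member's reaction forwards and the benzyl member's backwards, on paper: the energy of that exchange is the trifluoromethoxy member's reaction energy less the benzyl member's.

The benzyl member's reaction energy shifts by +1.4 kcal/mol between M06-2X/def2-TZVP and ωB97M-V/def2-TZVP; the trifluoromethoxy member's shifts by +1.7 kcal/mol; the difference between the two changes by 0.3 kcal/mol, from +2.0 kcal/mol to +2.3 kcal/mol.

For 177 pairs from 120 reactions of the class, one reaction energy shifts by 1.4 kcal/mol and a pair's difference by 0.2 kcal/mol (median sizes); in eight pairs out of ten the difference changes by 0.6 kcal/mol at most; a lower member can be named at M06-2X/def2-TZVP in 107 pairs: at ωB97M-V/def2-TZVP the same member is lower in 95, the other in none, and the call is too close in 12; that count includes this pair.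

On a further pair from this class, estimate the difference at ωB97M-V/def2-TZVP by the one at M06-2X/def2-TZVP; eight times out of ten the two lie within 0.6 kcal/mol; the ranking is kept in 95 of 107 ranked pairs; single reaction energies are shifted at least twice as much, 1.4 kcal/mol against 0.2 kcal/mol in the median; the accuracy of either level is not what these counts test.

Carried over unchanged, this pair's difference would be off by 0.3 kcal/mol, within the 0.6 kcal/mol allowed; the ranking is the same both times: the benzyl member lies lower at M06-2X/def2-TZVP and at ωB97M-V/def2-TZVP.

How often such an estimate holds was counted on some computed cases of the class; for further cases it may hold less often.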